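Which bonds between the labelled atoms have to be made and broken in `CC(C)O[C:9]1=[CH:1][C@H:5]2[CH2:8][CH2:4][C@@H:6]1[C:3](C#N)=[C:7]2C#N>>CC(C)O[c:9]1[cH:1][cH:5][c:7](C#N)[c:3](C#N)[cH:6]1.[CH2:8]=[CH2:4]`, and what does each reacting atom bear? The step drawn here, read from left to right, is a retro-Diels-Alder loss of an alkene from a bicyclooctadiene to an arene.

Two bonds have to be broken: C5-C8 and C6-C4. No bond has to be made between atoms that are unbonded in the reactant; every other change lies in a bond that is already there.

The reactant `CC(C)O[C:9]1=[CH:1][C@H:5]2[CH2:8][CH2:4][C@@H:6]1[C:3](C#N)=[C:7]2C#N` is bicyclic, with C5 and C6 as its bridgeheads, each bearing one hydrogen. Three bridges of two carbons link them. In the first, C1 and C9 are joined by a double bond; C1 bears one hydrogen and is bonded to C5, while C9 bears the isopropoxy group through its oxygen and is bonded to C6. In the second, C3 and C7 are joined by a double bond; each bears a cyano group, C7 is bonded to C5 and C3 is bonded to C6. In the third, the methylene carbons C8 and C4 are joined by a single bond, C8 to C5 and C4 to C6. Each ring of the drawn molecule has six atoms.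

With C5-C8 and C6-C4 broken, C4-C8 rises to a double bond, and C8 and C4 end as ethene, `C=C`. The six carbons C9, C1, C5, C7, C3 and C6 make up the new benzene ring of `CC(C)O[c:9]1[cH:1][cH:5][c:7](C#N)[c:3](C#N)[cH:6]1`. In that ring C5-C1, C5-C7, C9-C6 and C6-C3 gain double-bond character, while C1-C9 and C3-C7 stop being plain double bonds and become ring bonds. The bridgeheads C5 and C6 now bear one hydrogen each and no methylene carbon. The two cyano groups stand on the neighbouring ring atoms C3 and C7.

Both barriers count from the reactant at its lowest located minimum, at B3LYP-D3(BJ)/def2-SVP in the gas phase, with geometries and harmonic frequencies of that level; in this class one molecule passes through the saddle point. The energy that vibrations keep at absolute zero, the zero-point energy, differs between starting point and saddle point: that difference is added. 31.5 kcal/mol in electronic energy, 28.5 kcal/mol with zero-point energy: a correction of -3.0 kcal/mol. Over 113 counted reactions of the class: a median of -2.7 kcal/mol, -3.0 kcal/mol to -2.5 kcal/mol for four in five. Taking 2.7 kcal/mol off the electronic barrier of each of these reactions gave the one with zero-point energy to within 0.3 kcal/mol in at least four cases in five: the margin to keep. Here: 28.8 kcal/mol with the median correction, 28.5 kcal/mol by the calculation: 0.3 kcal/mol apart, inside the margin.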